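I start with what the forecaster could see. It had the two drawn molecules, the list of bonds that change, and the method to be used. It had no energy, no length and no bond order from any calculation. I put myself in the same seat and look at the drawing.

The reaction is `Br[C:6]([CH:4]=[CH2:2])=[CH2:7].O=C1C=CC(=O)[CH:3]=[C:1]1Cl>>O=C1C=CC(=O)[C@H:3]2[CH2:7][C:6](Br)=[CH:4][CH2:2][C@@:1]12Cl`. To fix the names, partner A is `[CH2:2]=[CH:4][C:6](=[CH2:7])Br`, which bears C2, C4, C6 and C7, and partner B is `O=C1C=CC(=O)[C:1](Cl)=[CH:3]1`, which bears C1 and C3. Partner A has four carbons in a row, and the bromine stands on C6. Partner B is a six-membered ring with two carbonyl groups, and the chlorine stands on C1, while C3 carries a hydrogen. I go through the bonds. C2-C1 forms. C7-C3 forms. C4-C6 rises to a double bond. C2-C4 drops to a single bond. C6-C7 drops to a single bond. C1-C3 drops to a single bond. So a new six-membered carbon ring closes onto the old one, with the chlorine at a ring junction.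

Now the forecaster's argument. The forecaster reasoned that partner B is poor in electrons, since its reacting carbons lie next to carbonyl groups and the chlorine pulls out further density. It expected the filled orbital of partner A to feed the empty orbital of partner B. The forecaster thought that the bromine is a weak donor that makes C7 the keener end of partner A. The forecaster judged C3 to be the open and attractive carbon of partner B, and it thought C1 to be less eager to bond under its chlorine. Both lines of thought should then give one short forming bond at C7 and C3 and one long forming bond at C2 and C1. For the barrier, the forecaster argued that the partners suit each other electronically, that the chlorine should resist at the long bond, and that the bromine should help only weakly. The forecaster concluded that the saddle point would come ahead of the midpoint of bond making, with the new ring still unformed.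

That is the forecast. I turn to the optimised saddle point, in the endo arrangement, where the reacting atoms form a ring of six. I take the bond at the chlorine-bearing carbon to begin with. The geometry has C2-C1 measuring 2.39 Å at the transition state. On this distance, the forecast of 2.45 Å for C2-C1 is 0.06 Å longer than the calculated value and counts as a hit. Next I go to the other end of partner A. There the structure shows C7-C3 measuring 2.09 Å. The forecast of 2.15 Å for C7-C3 is 0.06 Å longer than the calculated value and counts as a hit.

The two lengths are set. I ask what moves at the saddle point. The vibrational analysis finds a single imaginary frequency of 466i cm-1. Within that mode, C7-C3 makes up 64% of the stretching of the two forming bonds in the imaginary mode.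

Now I need an energy, and a convention comes with it: the level is ωB97X-D/def2-TZVP//B3LYP-D3(BJ)/def2-SVP in the gas phase and the energies are given in electronic energy, unless something else is named; a barrier is counted from the separated molecules. How high is the climb? It depends on the method, and I note the spread: on the geometries optimised at B3LYP-D3(BJ)/def2-SVP, the saddle point's and those of the minima on both sides, the barrier in electronic energy above the separated molecules in the gas phase comes to 7.4 kcal/mol at B3LYP-D3(BJ)/def2-SVP, 21.2 kcal/mol at B3LYP/6-31G(d), 7.4 kcal/mol at B3LYP-D3(BJ)/6-31G(d), 12.0 kcal/mol at B3LYP-D3(BJ)/def2-TZVP and 16.3 kcal/mol at ωB97X-D/def2-TZVP. For the height of the step, the blind forecast of 14.0 kcal/mol for the barrier in electronic energy above the separated molecules at ωB97X-D/def2-TZVP//B3LYP-D3(BJ)/def2-SVP in the gas phase lies 2.3 kcal/mol under the calculated value. I also note where the path ends. The product side lies at a -44.3 kcal/mol reaction energy in electronic energy between the separate, relaxed molecules of the two sides at ωB97X-D/def2-TZVP//B3LYP-D3(BJ)/def2-SVP in the gas phase.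

What is left is the question of how far along the saddle point sits. For that I need bond orders, and a word on what they mean here: the charges are IAO charges and the bond orders are of Wiberg's kind, in the IAO basis, at B3LYP-D3(BJ)/def2-SVP. I take the forming bonds one at a time. By this count, C7-C3 has covered 45% of the way to its product bond order at the transition state. At the chlorine end, C2-C1 has covered 27% of the way to its product bond order. One figure covers both: on average the two forming bonds stand at 36% of their change in bond order. As to the place of the saddle point on the path, the blind forecast that the transition state would be early holds: the saddle point is early.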